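A: Start from the drawing, `C[C@@H:3](O)C[C:9](N)=[O:6]`. C3 carries a methyl group, a hydroxyl group and the hydrogen H3. One methylene group separates C3 from the amide carbon C9, which bears the amino group and the doubly bonded oxygen O6.

B: And the product?

A: `C[C@@:3]1(O)C[C@@:9]1(N)[OH:6]`. C3, the methylene carbon and C9 make a ring of three atoms. The former H3 now sits on O6. C9 holds an amino group and a hydroxyl group side by side.

B: Then list the bond changes.

A: C3-C9 forms. O6-H3 forms. C3-H3 breaks. C9-O6 drops to a single bond. The reacting atoms C3, H3, O6 and C9 make a ring of four atoms at the transition state.

B: What would one expect from the structures alone?

A: A forecaster who saw no numbers expected the amide stabilization to be given up for a small ring. The forecaster reasoned that the transition state should therefore lie late. On timing, the forecaster argued that the hydroxyl and methyl groups on C3 would stabilize positive charge there, and that the amino group would make O6 basic. It reasoned that H3 should therefore leave in a hydride-like way, with the carbon-carbon bond expected to close only afterwards. The forecaster pictured one transition state but a path that would run in two stages. For a hydrogen shift through four centres that also builds a small ring, the forecaster expected a very costly climb.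

B: Before any numbers, the conventions.

A: For the energies, the level is B3LYP-D3(BJ)/def2-SVP in the gas phase and the energies are given in electronic energy, unless something else is named; a barrier is counted from the minimum at the reactant end of the path. For the bonds, bond orders are Wiberg bond orders in the IAO basis and charges are IAO charges.

B: Where do the atoms stand at the reactant end of the bond-changing stretch?

A: Look at the hydrogen between its carbon and the oxygen: at 1% of the stretch of the path in which the bonds change the electronic energy at B3LYP-D3(BJ)/def2-SVP in the gas phase is 25.5 kcal/mol above the minimum at the reactant end of the path, with C3-C9 at 2.29 Å (bond order 0.02), O6-H3 at 1.77 Å (0.06), C3-H3 at 1.21 Å (0.85).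

B: How high is the top?

A: The calculation gives an 85.5 kcal/mol barrier in electronic energy above the minimum at the reactant end of the path at B3LYP-D3(BJ)/def2-SVP in the gas phase. A single point on the same geometry gives an 84.5 kcal/mol barrier in electronic energy above the minimum at the reactant end of the path at ωB97M-V/def2-TZVP//B3LYP-D3(BJ)/def2-SVP in the gas phase.

B: And the forecaster's figure?

A: On the height, the blind forecast of 78.0 kcal/mol for the barrier in electronic energy above the minimum at the reactant end of the path at B3LYP-D3(BJ)/def2-SVP in the gas phase came out 7.5 kcal/mol too low.

B: Where along the stretch is that top?

A: By the calculation, the transition state comes at 33% of the stretch of the path in which the bonds change. On its character, the blind forecast that the transition state would be late holds: judged by how far the bond changes have come, the transition state is late.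

B: Do the two bonds to H3 keep pace?

A: The calculation finds that along the path C3-H3 and O6-H3 change together.

B: Now the ring closure against the hydrogen transfer.

A: On the sequence, the blind forecast that C3-H3 would change before C3-C9 along the path holds: along the path C3-H3 changes before C3-C9. The midpoints give the spacing: C3-H3 reaches half of its change at 17% of the stretch of the path in which the bonds change, and C3-C9 reaches half of its change at 57% of that stretch.

B: Does that spacing make two stages?

A: On the shape of the path, the blind forecast that the path would run in two stages does not hold: the path has a single stage.

B: What remains to look at is the carbon-carbon distance near the product end.

A: There the hydrogen sits on the oxygen and the ring is the thing to watch: at 98% of the stretch of the path in which the bonds change the electronic energy at B3LYP-D3(BJ)/def2-SVP in the gas phase is 67.1 kcal/mol above the minimum at the reactant end of the path, with C3-C9 at 1.77 Å (bond order 0.75), O6-H3 at 0.96 Å (0.85), C3-H3 at 2.67 Å (0.00).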